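The bonds to be made and broken are read from the reaction `C[N:3]([SiH3:7])[C:9](c1cccc(C(F)(F)F)c1)=[O:5]>>C/[N:3]=[C:9](\c1cccc(C(F)(F)F)c1)[O:5][SiH3:7]`: Si7-O5 has to form and Si7-N3 has to break. The step drawn here, read from left to right, is a 1,3-shift of a silyl group from nitrogen to oxygen. The reactant `C[N:3]([SiH3:7])[C:9](=[O:5])c1cccc(C(F)(F)F)c1` is a neutral tertiary amide. Its nitrogen, N3, carries three groups: a methyl group, the silyl group attached through Si7, and the carbonyl carbon C9. The carbon C9 is double-bonded to O5 and bears a benzene ring as its third substituent. On that ring a trifluoromethyl group stands meta to the ring carbon attached to C9, two ring bonds away from it. The silicon atom Si7 carries three hydrogen atoms, and its fourth bond goes to N3. In the reactant O5 has C9 as its one neighbour. The product `C/[N:3]=[C:9](/[O:5][SiH3:7])c1cccc(C(F)(F)F)c1` is a neutral silyl imidate, an isomer of the reactant. There Si7 carries the same three hydrogen atoms and its fourth bond goes to O5, which now has two single bonds, one to C9 and one to Si7. N3 has two neighbours in the product, the methyl carbon and C9. Reading across the arrow, N3-C9 rises to a double bond. C9-O5 drops to a single bond. These two bonds join the same pairs of atoms on both sides, and the chain N3, C9, O5 stays connected in both drawn structures. N3 and O5 are both attached to C9, so the silyl group passes between two atoms that share one carbon neighbour. The groups outside that chain keep their places: the methyl group stays on N3, the benzene ring with its trifluoromethyl group stays on C9, and the three hydrogen atoms stay on Si7. Of the four bonds that change, Si7-O5 is new, Si7-N3 is lost, and N3-C9 and C9-O5 change their order. The reacting atoms are N3, C9, O5 and Si7, and the groups on them are the methyl group on N3, the benzene ring on C9 and the hydrogen atoms on Si7. Energies are electronic, at B3LYP-D3(BJ)/def2-SVP in the gas phase, counted from the minimum at the reactant end of the path; how far a bond has come means the share made of its change in Wiberg bond order between the path's two ends. The barrier comes to 12.0 kcal/mol, the reaction energy to +4.7 kcal/mol. The saddle point has Si7-O5 at 1.92 Å (bond order 0.46) and Si7-N3 at 2.02 Å (bond order 0.47). At the saddle point the two forming and breaking bonds have come 53% of their way on the mean; its class, 46 steps computed alike, has a median of 51%, with eight of ten from 48% to 55%: this step lies inside that span. Halved at the median of their reaction energies, +9.2 kcal/mol, these steps show a median of 49% at the saddle points of the less uphill half and of 53% in the other half: in this class the bonds have come less far at the saddle points of the less uphill steps; this step is of the less uphill half. Three classes, computed alike and ordered by their median reaction energies, each with that median and, behind it, the median of how far the bonds have come at its saddle points: 145 steps of the kind a 1,3-dipolar cycloaddition of an azide to an alkyne: -66.6 kcal/mol, 22%; 120 steps of the kind a propargyl Claisen-type [3,3]-sigmatropic rearrangement to an allene: -24.9 kcal/mol, 38%; this step's own class, 46 steps: +9.2 kcal/mol, 51%. In this step's class the bonds have come within 4 points of the class's median in eight of ten or more of the steps: so much to allow for on a next step of the class; less far the less uphill that next step is.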